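`COC(=O)[C:2]1=[C:4](C(F)(F)F)[N:6](C)[C:10](=[O:5])[C:8]1=O>>COC(=O)[C:2](/[C:4](C(F)(F)F)=[N:6]/C)=[C:8]=O.[C-:10]#[O+:5]`

`COC(=O)[C:2]1=[C:4](c2cccnc2)[N:6](C)[C:10](=[O:5])[C:8]1=[O:3]>>COC(=O)[C:2](/[C:4](c1cccnc1)=[N:6]/C)=[C:8]=[O:3].[C-:10]#[O+:5]`

Taken from left to right as drawn, the one reaction is a loss of carbon monoxide from a pyrrole-2,3-dione to an imidoylketene and so is the other.

One group is all that separates the two structures: C4 carries a trifluoromethyl group in the trifluoromethyl member and a 3-pyridyl ring in the 3-pyridyl member. On the left-hand side of each reaction stands a single molecule, a five-membered ring made of C2, C4, N6, C10 and C8, with a methyl group on N6, a methyl ester on C2 and a carbonyl on each of C8 and C10, the one on C10 holding O5. On the right-hand side stand two molecules: an open-chain imidoylketene that keeps the changed group, and carbon monoxide, which is C10 and O5. In both reactions two bonds break, N6-C10 and C10-C8, and the ring is gone. The right-hand side has no bond between atoms that were unbonded on the left; what is new there lies in bonds already present. N6-C4 rises to a double bond. C8-C2 rises to a double bond. C10-O5 rises to a triple bond. C2-C4 drops to a single bond. On both sides the changed group sits on C4, and C4 is itself an atom whose bonds change, through N6-C4 and C2-C4. C4 is also next to N6, one end of the broken N6-C10. C2 stands between C4 and C8, an end of the broken C10-C8.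

The structures of reactants and products were optimised once, at B3LYP-D3(BJ)/def2-SVP, and both levels use them; the four reaction energies are electronic energies, computed for the gas phase; both reaction energies are defined alike: the difference between the separate, relaxed molecules of the two sides, with the left-hand side subtracted; two reaction energies within 1.0 kcal/mol of each other are too close to call; otherwise the more negative one is named as the lower.

The reaction energies at M06-2X/def2-TZVP are 23.8 kcal/mol (the trifluoromethyl member) and 29.1 kcal/mol (the 3-pyridyl member): a difference of 5.3 kcal/mol, and the trifluoromethyl member lies lower.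

At ωB97M-V/def2-TZVP the trifluoromethyl member shows a reaction energy of 24.4 kcal/mol, the 3-pyridyl member one of 29.0 kcal/mol; the difference comes to 4.6 kcal/mol, and the lower value belongs to the trifluoromethyl member.

Run the 3-pyridyl member's reaction forwards and the trifluoromethyl member's backwards, on paper: the energy of that exchange is the 3-pyridyl member's reaction energy less the trifluoromethyl member's.

Between M06-2X/def2-TZVP and ωB97M-V/def2-TZVP the shifts in reaction energy are +0.6 kcal/mol for the trifluoromethyl member, -0.1 kcal/mol for the 3-pyridyl member: the difference goes from +5.3 kcal/mol to +4.6 kcal/mol, a change of 0.7 kcal/mol.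

Within the class (202 counted pairs from 139 reactions), the median shift of a reaction energy is 0.3 kcal/mol in size, the median change of a difference 0.3 kcal/mol; eight in ten differences change by 0.7 kcal/mol or less; 144 pairs can be ranked at M06-2X/def2-TZVP, and at ωB97M-V/def2-TZVP the ranking is unchanged in 136, reversed in none and lost, as too close, in 8; this pair is part of that count.

In the case of one more pair from this class, the difference at M06-2X/def2-TZVP serves as the estimate at ωB97M-V/def2-TZVP, to within 0.7 kcal/mol eight times out of ten; of the 144 ranked pairs the ranking survives in 136; in this class one reaction energy alone shifts no more than a difference changes: 0.3 kcal/mol against 0.3 kcal/mol in the median; the 0.7 kcal/mol reflects how the differences scatter, not how accurate either level is.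

Carried over unchanged, this pair's difference would be off by 0.7 kcal/mol, within the 0.7 kcal/mol allowed; at M06-2X/def2-TZVP as at ωB97M-V/def2-TZVP, the lower reaction energy belongs to the trifluoromethyl member.

How often such an estimate holds was counted on some computed cases of the class; for further cases it may hold less often.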